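How high is the barrier of this step, when one saddle point can be quoted as several different numbers?

Start with the structures as drawn: `C[N:5]([CH2:8][CH:1]=[CH2:2])[C:3](c1ccc([N+](=O)[O-])cc1)=[CH2:4]>>C/[N:5]=[C:3](/c1ccc([N+](=O)[O-])cc1)[CH2:4][CH2:2][CH:1]=[CH2:8]`. N5 carries a methyl group, the allyl chain through C8, and C3. C3 carries a para-nitrophenyl group and a double bond to the methylene end C4, while C2 is the terminal methylene of the allyl chain. C4-C2 forms and N5-C8 breaks. C3-N5 rises to a double bond, C8-C1 rises to a double bond, C4-C3 drops to a single bond and C1-C2 drops to a single bond. At the transition state the reacting atoms form a ring of six atoms, a boat.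

As drawn, from left to right, this step is a Claisen-type [3,3]-sigmatropic rearrangement of an allyl vinyl or allyl aryl ether, sulfide or amine.

The forecaster reasoned that the boat would cost extra because the two allylic fragments would eclipse. The forecaster thought that the nitrogen lone pair would feed the double bond and, mistakenly, that the nitrophenyl group would amplify that push; with both groups on C3, the arrangement is cross-conjugated, not push-pull. It reasoned that this polarisation would lower the barrier relative to an all-carbon rearrangement. It thought the stabilised starting material would take back part of the driving force. The forecaster judged that swapping a carbon-carbon double bond and a carbon-nitrogen single bond for a carbon-nitrogen double bond and a carbon-carbon single bond would be favourable. The forecaster expected a barrier carrying the cost of the boat and a clearly downhill reaction tempered by that stabilisation.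

Now to the energies. The level is ωB97M-V/def2-TZVP//B3LYP-D3(BJ)/def2-SVP in the gas phase, the energies are given in electronic energy and a barrier is counted from the reactant at its lowest located minimum, unless something else is named.

The calculation gives a 45.6 kcal/mol barrier at ωB97M-V/def2-TZVP//B3LYP-D3(BJ)/def2-SVP in the gas phase, in electronic energy, above the reactant at its lowest located minimum. The blind forecast of 33.0 kcal/mol for the barrier in electronic energy above the reactant at its lowest located minimum at ωB97M-V/def2-TZVP//B3LYP-D3(BJ)/def2-SVP in the gas phase lies 12.6 kcal/mol under the calculated value.

From this bare electronic value we can walk through the other kinds of energy. Zero-point energy brings a 44.1 kcal/mol barrier at ωB97M-V/def2-TZVP//B3LYP-D3(BJ)/def2-SVP in the gas phase, in electronic energy with zero-point energy, above the reactant at its lowest located minimum. Enthalpy gives a 43.7 kcal/mol barrier at ωB97M-V/def2-TZVP//B3LYP-D3(BJ)/def2-SVP in the gas phase, in enthalpy, above the reactant at its lowest located minimum. Free energy in the harmonic treatment has a 45.2 kcal/mol barrier at ωB97M-V/def2-TZVP//B3LYP-D3(BJ)/def2-SVP in the gas phase, in free energy (harmonic, 1 atm), above the reactant at its lowest located minimum. Treating the low modes after Grimme yields a 44.8 kcal/mol barrier at ωB97M-V/def2-TZVP//B3LYP-D3(BJ)/def2-SVP in the gas phase, in free energy (low modes after Grimme, 1 atm), above the reactant at its lowest located minimum.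

The standard state of a free energy for a dissolved species is the reference concentration at which that species is counted. On that concentration reference, the harmonic treatment shows a 45.2 kcal/mol barrier at ωB97M-V/def2-TZVP//B3LYP-D3(BJ)/def2-SVP in the gas phase, in free energy (harmonic, 1 M), above the reactant at its lowest located minimum. The low-mode treatment there shows a 44.8 kcal/mol barrier at ωB97M-V/def2-TZVP//B3LYP-D3(BJ)/def2-SVP in the gas phase, in free energy (low modes after Grimme, 1 M), above the reactant at its lowest located minimum.

Where does the step lead? The step ends with a -5.9 kcal/mol reaction energy at ωB97M-V/def2-TZVP//B3LYP-D3(BJ)/def2-SVP in the gas phase, in electronic energy, between the minima at the two ends of the path. The path also carries a -5.4 kcal/mol reaction energy at B3LYP-D3(BJ)/def2-SVP in the gas phase, in electronic energy, between the minima at the two ends of the path. Its ends have a -6.5 kcal/mol reaction energy at ωB97M-V/def2-TZVP//B3LYP-D3(BJ)/def2-SVP in the gas phase, in electronic energy, between the reactant and the product, each at its lowest located minimum. The blind forecast of -17.0 kcal/mol for the reaction energy in electronic energy between the reactant and the product, each at its lowest located minimum at ωB97M-V/def2-TZVP//B3LYP-D3(BJ)/def2-SVP in the gas phase lies 10.5 kcal/mol under the calculated value.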